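At the reactant end of the path stands `FC(F)[C@@H:9]([CH2:6][CH:2]=[CH2:1])[CH:7]=[CH2:3]`, a chain of carbon atoms with two terminal vinyl groups. C9 is the stereocentre; it carries the difluoromethyl group, the vinyl group made of C7 and C3, and the methylene carbon C6, which in turn leads on to the second vinyl group made of C2 and C1. The product is `FC(F)/[CH:9]=[CH:7]\[CH2:3][CH2:1][CH:2]=[CH2:6]`. Reading one structure against the other gives the bookkeeping of the step. C1-C3 forms between the two terminal methylene carbons, and C6-C9 breaks. C2-C6 rises to a double bond, as does C9-C7, while C1-C2 drops to a single bond and C7-C3 does likewise. The six labelled carbon atoms make up the ring of the transition state, which the calculation describes as a boat. The difluoromethyl group stays on C9 throughout and ends on the new internal double bond.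

The drawn structures leave several things open. Does the rearrangement pass through an intermediate, or does one saddle point connect the two dienes? Where along the bond changes does that saddle point lie? How does the state of C6-C9 there compare with that of C1-C3? And how high is the climb?

Two conventions are needed for what comes next: bond orders are Wiberg bond orders in the IAO basis, and unless something else is named, an energy here is an electronic energy at B3LYP-D3(BJ)/def2-SVP in the gas phase, and a barrier is counted from the minimum at the reactant end of the path.

On the matter of an intermediate, the path runs in one stage. The place to begin looking is the pair of carbon atoms C1 and C3, still apart, and the single bond from C6 to the stereocentre. 2% into the stretch of the path in which the bonds change, the electronic energy at B3LYP-D3(BJ)/def2-SVP in the gas phase stands at 17.1 kcal/mol above the minimum at the reactant end of the path; C1-C3 is 2.73 Å long (bond order 0.02), C6-C9 is 1.65 Å long (0.90).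

The next thing to look at is the top of the profile. In the computed path, the transition state lies at 54% of the stretch of the path in which the bonds change, and judged by how far the bond changes have come, the transition state is central. As for the two sigma bonds there, at the transition state, C6-C9 is further along than C1-C3. Each bond also has its own midpoint on the path: C6-C9 reaches half of its change at 45% of the stretch of the path in which the bonds change, and C1-C3 reaches half of its change at 60% of that stretch.

Beyond the saddle point the same two distances remain the ones to watch, now on the product side. 73% into the stretch of the path in which the bonds change, the electronic energy at B3LYP-D3(BJ)/def2-SVP in the gas phase stands at 35.5 kcal/mol above the minimum at the reactant end of the path; C1-C3 is 2.00 Å long (bond order 0.67), C6-C9 is 2.45 Å long (0.15).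

There remains the height of the climb. The geometry level yields a barrier in electronic energy above the minimum at the reactant end of the path at B3LYP-D3(BJ)/def2-SVP in the gas phase that comes to 40.7 kcal/mol. A single-point evaluation on the same geometries returns a barrier in electronic energy above the minimum at the reactant end of the path at ωB97M-V/def2-TZVP//B3LYP-D3(BJ)/def2-SVP in the gas phase that comes to 47.9 kcal/mol.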